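The groups on and next to the reacting atoms can be read straight off the drawing: `CC(C)C[C:9]1=[CH:6][CH2:5][C:2](=O)[O:7][CH2:1]1>>CC(C)C[C:9]([CH:6]=[CH2:5])=[CH2:1].O=[C:2]=[O:7]`. The step drawn here, read from left to right, is a retro-hetero-Diels-Alder loss of carbon dioxide from a 3,6-dihydro-2-pyranone to a diene. The reactant is a cyclic ester with six ring atoms. C2 is its carbonyl carbon, bonded to the ring oxygen O7 and to an oxygen outside the ring. O7 is also bonded to C1, a methylene carbon. C5, another methylene carbon, links C2 to C6. C6 bears one hydrogen and is double-bonded to C9, which bears the isobutyl group and closes the ring through its bond to C1. Two bonds break, C5-C2 and C1-O7, and the ring opens into two molecules. C2 leaves with both of its oxygens as carbon dioxide, and O7-C2 rises to a double bond. In the other fragment, C5-C6 rises to a double bond, C9-C1 rises to a double bond, and C6-C9 drops to a single bond. The diene has methylene carbons at both ends, C5 and C1, and the isobutyl group on its inner carbon C9. The geometries are those optimised in the gas phase, and a solvent model enters by single-point energies on them; the zero of every barrier is the reactant at its lowest located minimum; the level is B3LYP-D3(BJ)/def2-SVP throughout, and the kind of energy is electronic. In the gas phase this step's barrier is 41.6 kcal/mol; in a conductor-like polarizable continuum model of acetonitrile it is 39.1 kcal/mol: a change of -2.5 kcal/mol. In the class as counted, 493 steps, the barrier shifts by a median of -2.4 kcal/mol, in eight of ten steps by -4.2 kcal/mol to -0.8 kcal/mol; this step, itself counted, lies within that span. For a further step that belongs to this class, the barrier in the conductor-like model of acetonitrile is estimated as the one in the gas phase less 2.4 kcal/mol, in most cases within 1.8 kcal/mol, the span's greatest distance from the median; the margin is as wide as the shift scatters in the class and says nothing of a model's accuracy; with 1.8 kcal/mol of margin on 2.4 kcal/mol, eight cases of ten share the sign of the shift, while its size runs from -4.2 kcal/mol to -0.8 kcal/mol. This step's barrier by the rule is 41.6 kcal/mol less 2.4 kcal/mol, which is 39.2 kcal/mol; the calculation in the conductor-like model of acetonitrile gives 39.1 kcal/mol, and that leaves 0.1 kcal/mol, inside the margin; had nothing been taken off, 2.5 kcal/mol would lie between the two.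

How often such an estimate holds was counted on some computed cases of the class; for further cases it may hold less often.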